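`C[SiH2:8][CH2:2]/[CH:1]=[CH:5]/c1ccc(F)cc1>>C[SiH2:8][C@H:5](c1ccc(F)cc1)[CH:1]=[CH2:2]`

`CC(=O)/[CH:5]=[CH:1]/[CH2:2][SiH2:8]C>>CC(=O)[C@@H:5]([SiH2:8]C)[CH:1]=[CH2:2]`

Read from left to right, both reactions drawn here are of one class: each is a 1,3-silyl shift of an allylsilane.

Both reactions share one reacting framework. A silicon atom, Si8, bearing one methyl group and two hydrogens, is bonded to the methylene carbon C2; C2 is joined to C1, and C1 is double-bonded to C5. Each reactant is drawn with C2 and the substituent on C5 on opposite sides of C1-C5. Silicon passes from one end of this three-carbon unit to the other: Si8-C5 forms and Si8-C2 breaks. In the same step, C2-C1 rises to a double bond and C1-C5 drops to a single bond. The methyl group and both hydrogens stay on Si8.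

The one group that is changed stands on C5, an atom that gains a bond, and it stays bonded there. In the 4-fluorophenyl member it is a benzene ring with fluorine para to the ring carbon bonded to C5; in the acetyl member it is a methyl ketone joined to C5 through its carbonyl carbon. Each product ends in a terminal methylene, C2, double-bonded to C1. Its C5 carries four different substituents: Si8, C1, one hydrogen and the changed group.

Each structure is the one optimised at B3LYP-D3(BJ)/def2-SVP, whatever the level of its energy; either member's barrier starts from the reactant at its lowest located minimum; no lower barrier is named where the two lie within 1.0 kcal/mol; the kind of energy and the medium stay the same throughout: electronic energy, in the gas phase.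

At B3LYP-D3(BJ)/def2-SVP, the 4-fluorophenyl member has a barrier of 47.9 kcal/mol and the acetyl member one of 42.2 kcal/mol; the acetyl member's is the lower by 5.7 kcal/mol.

For the 4-fluorophenyl member the barrier at ωB97M-V/def2-TZVP is 47.1 kcal/mol, for the acetyl member it is 41.1 kcal/mol, a gap of 6.0 kcal/mol with the acetyl member as the lower.

From B3LYP-D3(BJ)/def2-SVP to ωB97M-V/def2-TZVP the 4-fluorophenyl member's barrier moves by -0.8 kcal/mol and the acetyl member's by -1.1 kcal/mol: the gap (the acetyl member's barrier less the 4-fluorophenyl member's) goes from -5.7 kcal/mol to -6.0 kcal/mol and so moves by 0.3 kcal/mol.

Over 245 counted pairs, made of 186 reactions of this class, 0.8 kcal/mol is the median size of a barrier's move and 0.5 kcal/mol that of a gap's; eight of ten gaps move by 1.5 kcal/mol or less; counted over the 158 pairs whose gap is called at B3LYP-D3(BJ)/def2-SVP: the same order at ωB97M-V/def2-TZVP in 135, the other order in none, too close to call in 23; the count takes in this pair too.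

Where a further pair of the class comes in, carry the gap over from B3LYP-D3(BJ)/def2-SVP to ωB97M-V/def2-TZVP unchanged and allow 1.5 kcal/mol, which covers eight cases of ten; the barriers themselves move somewhat further: 0.8 kcal/mol in the median against 0.5 kcal/mol, less than twice as far; how true either level is lies outside these numbers.

The gap of this pair moves by 0.3 kcal/mol, which lies within the 1.5 kcal/mol that covers eight cases of ten; and the order stands: the lower barrier is the acetyl member's at B3LYP-D3(BJ)/def2-SVP and at ωB97M-V/def2-TZVP.

How often such an estimate holds was counted on some computed cases of the class; for further cases it may hold less often.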